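Exam question: for `[CH:7]#[CH:9].C[BH:2]C>>C[B:2](C)[CH:7]=[CH2:9]`, which bonds change, in what sequence, and how high is the barrier?

On the left, B2 carries two methyl groups and the hydrogen H2, while C7 and C9 are the two carbons of the triple bond, each bearing one hydrogen. On the right, as drawn, B2 keeps both methyl groups and is bonded to C7, and C9 carries the former H2. Two bonds form, C7-B2 and C9-H2, and one breaks, B2-H2. C7-C9 is drawn triple on the left and double on the right.

The step drawn here, read from left to right, is a hydroboration of an alkyne by a free monomeric borane, boron and hydrogen adding to one side over four centres.

The forecaster reasoned that the methyl groups on B2 should blunt the Lewis acidity of boron and raise the barrier somewhat. It reasoned that the pi system of the small alkyne should be a good donor and keep the barrier in check. The forecaster reasoned that electrophilic boron should engage the pi cloud first, so C7-B2 would change before C9-H2. The forecaster expected a strongly exothermic step, so it judged that the transition state should be early. It pictured one four-centre transition state with no intermediate, so the whole event would run in one stage.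

Now to the calculation. Unless something else is named, an energy here is an electronic energy at B3LYP-D3(BJ)/def2-SVP in the gas phase, and a barrier is counted from the complex of the two partners. By bond order is meant the Wiberg bond order in the IAO basis.

The bonds to watch are C7-B2, C9-H2 and B2-H2: 1% into the stretch of the path in which the bonds change, the electronic energy at B3LYP-D3(BJ)/def2-SVP in the gas phase stands at 2.3 kcal/mol above the complex of the two partners; C7-B2 is 2.33 Å long (bond order 0.17), C9-H2 is 2.42 Å long (0.01), B2-H2 is 1.22 Å long (0.94).

Where does the transition state lie? The transition state comes at 39% of the stretch of the path in which the bonds change. The blind forecast that the transition state would be early holds: judged by how far the bond changes have come at the transition state, 25% on average (under 40% early, over 60% late), the transition state is early; the per cent of the stretch says where it lies on the way, which is another measure.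

How high does that point stand? The calculation gives a barrier of 6.6 kcal/mol in electronic energy above the complex of the two partners at ωB97M-V/def2-TZVP//B3LYP-D3(BJ)/def2-SVP in the gas phase. The energies of the path itself yield a barrier of 5.7 kcal/mol in electronic energy above the complex of the two partners at B3LYP-D3(BJ)/def2-SVP in the gas phase. The blind forecast of 10.0 kcal/mol for the barrier in electronic energy above the complex of the two partners at B3LYP-D3(BJ)/def2-SVP in the gas phase lies 4.3 kcal/mol over the calculated value.

Do the bonds change in one stage or in several? The blind forecast that the path would run in one stage holds: along the path the bonds change in one stage.

In what sequence do C7-B2 and C9-H2 change? The forecast that C7-B2 would change before C9-H2 along the path holds: along the path C9-H2 lags behind C7-B2. In figures, C7-B2 reaches half of its change at 42% of the stretch of the path in which the bonds change, while C9-H2 reaches half of its change at 60% of that stretch. For the bond that breaks, B2-H2 reaches half of its change at 57% of that stretch. Along the path B2-H2 lags behind C7-B2.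

Turning to H2 and its two neighbours, B2 and C9, the calculation places them as follows: 75% into the stretch of the path in which the bonds change, the electronic energy at B3LYP-D3(BJ)/def2-SVP in the gas phase stands at 18.8 kcal/mol below the complex of the two partners; C7-B2 is 1.58 Å long (bond order 0.90), C9-H2 is 1.15 Å long (0.76), B2-H2 is 1.65 Å long (0.17).

At 75% of that stretch the path is not yet at its end: the energy there lies 33.8 kcal/mol above the minimum at the product end of the path. The whole step has a -52.6 kcal/mol reaction energy in electronic energy between the minima at the two ends of the path at B3LYP-D3(BJ)/def2-SVP in the gas phase.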